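`C[C:2]#[C:5][CH2:8][O:4][S@@:1](=O)C1CC1`

A: The bonds to make and break here are C2-S1 and C8-O4.

B: Show me the step as drawn.

A: Here it is: `C[C:2]#[C:5][CH2:8][O:4][S@@:1](=O)C1CC1>>C[C:2](=[C:5]=[CH2:8])[S:1](=O)(C1CC1)=[O:4]`. C2-S1 forms and C8-O4 breaks. As drawn, from left to right, this step is a [2,3] rearrangement of a propargyl sulfinate to an allenyl sulfone.

B: What else changes in the drawing?

A: C5-C8 rises to a double bond, and O4-S1 rises to a double bond. C2-C5 goes from a triple bond to a double bond. S1 keeps O4, its other oxygen and the cyclopropyl ring, and it takes on C2, the carbon that carries the methyl group. C8 ends as a methylene end.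

B: And the saddle point?

A: There the reacting atoms S1, O4, C8, C5 and C2 form a ring of five atoms.

B: Which level found that structure?

A: The saddle point and the minima on both sides were optimised at B3LYP-D3(BJ)/def2-SVP. Every other level here is a single point on those structures.

B: What is open, then? How high is the barrier at that level, what do the other levels give, and how large is each shift against the geometry's own level?

A: The setting, unless another is named: electronic energy, B3LYP-D3(BJ)/def2-SVP, the gas phase, with a barrier measured from the minimum at the reactant end of the path. For this step the calculation gives a 35.2 kcal/mol barrier above the minimum at the reactant end of the path, in electronic energy at B3LYP-D3(BJ)/def2-SVP in the gas phase.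

B: What about B3LYP/def2-SVP?

A: That single point gives a 38.6 kcal/mol barrier above the minimum at the reactant end of the path, in electronic energy at B3LYP/def2-SVP//B3LYP-D3(BJ)/def2-SVP in the gas phase.

B: And B3LYP-D3(BJ)/def2-TZVP?

A: Next comes a 28.6 kcal/mol barrier above the minimum at the reactant end of the path, in electronic energy at B3LYP-D3(BJ)/def2-TZVP//B3LYP-D3(BJ)/def2-SVP in the gas phase.

B: Now ωB97X-D/6-311+G(d,p) and ωB97X-D/def2-TZVP.

A: The first of these has a 35.0 kcal/mol barrier above the minimum at the reactant end of the path, in electronic energy at ωB97X-D/6-311+G(d,p)//B3LYP-D3(BJ)/def2-SVP in the gas phase. The second has a 29.3 kcal/mol barrier above the minimum at the reactant end of the path, in electronic energy at ωB97X-D/def2-TZVP//B3LYP-D3(BJ)/def2-SVP in the gas phase.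

B: Now the reaction energies, level by level in the same order.

A: The geometry's own level has a reaction energy that comes to 0.9 kcal/mol between the minima at the two ends of the path, in electronic energy at B3LYP-D3(BJ)/def2-SVP in the gas phase. The first single point brings a reaction energy that comes to 4.6 kcal/mol between the minima at the two ends of the path, in electronic energy at B3LYP/def2-SVP//B3LYP-D3(BJ)/def2-SVP in the gas phase. The second brings a reaction energy that comes to -13.1 kcal/mol between the minima at the two ends of the path, in electronic energy at B3LYP-D3(BJ)/def2-TZVP//B3LYP-D3(BJ)/def2-SVP in the gas phase. The third brings a reaction energy that comes to -2.7 kcal/mol between the minima at the two ends of the path, in electronic energy at ωB97X-D/6-311+G(d,p)//B3LYP-D3(BJ)/def2-SVP in the gas phase. The fourth brings a reaction energy that comes to -13.9 kcal/mol between the minima at the two ends of the path, in electronic energy at ωB97X-D/def2-TZVP//B3LYP-D3(BJ)/def2-SVP in the gas phase.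

B: Back to the barrier. What is each shift against the geometry's own level, starting from the first single point?

A: Set against B3LYP-D3(BJ)/def2-SVP, B3LYP/def2-SVP//B3LYP-D3(BJ)/def2-SVP raises the barrier, counted from the minimum at the reactant end of the path, by 3.4 kcal/mol; both barriers are in electronic energy in the gas phase.

B: The second?

A: Set against B3LYP-D3(BJ)/def2-SVP, B3LYP-D3(BJ)/def2-TZVP//B3LYP-D3(BJ)/def2-SVP lowers the barrier, counted from the minimum at the reactant end of the path, by 6.6 kcal/mol; both barriers are in electronic energy in the gas phase.

B: The third?

A: Set against B3LYP-D3(BJ)/def2-SVP, ωB97X-D/6-311+G(d,p)//B3LYP-D3(BJ)/def2-SVP moves the barrier, counted from the minimum at the reactant end of the path, by 0.2 kcal/mol: the two values count as about the same; both barriers are in electronic energy in the gas phase.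

B: And the fourth?

A: Set against B3LYP-D3(BJ)/def2-SVP, ωB97X-D/def2-TZVP//B3LYP-D3(BJ)/def2-SVP lowers the barrier, counted from the minimum at the reactant end of the path, by 5.9 kcal/mol; both barriers are in electronic energy in the gas phase.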